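A: The bonds to read off `C/[N:3]=[CH:2]/[O:6][c:1]1ncc(C2CCC2)cn1>>C[N:3]([CH:2]=[O:6])[c:1]1ncc(C2CCC2)cn1` are these: C1-N3 forms and C1-O6 breaks.

B: That moves the ring carbon C1 from oxygen to nitrogen. What happens on the other two atoms of the chain?

A: O6-C2 rises to a double bond and C2-N3 drops to a single bond. The methyl group stays on N3, and the cyclobutyl group stays on the six-membered ring, whose two nitrogens flank C1.

B: Then give the step its name.

A: As drawn, from left to right, this step is a Chapman rearrangement.

B: Two questions remain open. How high is the saddle point between these two minima, and what exactly do we mean when we call one number its barrier?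

A: Start with one convention. The level is ωB97M-V/def2-TZVP//B3LYP-D3(BJ)/def2-SVP in the gas phase, the energies are given in electronic energy and a barrier is counted from the reactant at its lowest located minimum, unless something else is named. On that footing the calculation gives a barrier that comes to 36.4 kcal/mol in electronic energy above the reactant at its lowest located minimum at ωB97M-V/def2-TZVP//B3LYP-D3(BJ)/def2-SVP in the gas phase.

B: That number counts only the electronic energy. Where does the saddle point stand once zero-point energy comes in?

A: The step then carries a barrier that comes to 35.2 kcal/mol in electronic energy with zero-point energy above the reactant at its lowest located minimum at ωB97M-V/def2-TZVP//B3LYP-D3(BJ)/def2-SVP in the gas phase.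

B: And enthalpy? What is that quantity, strictly?

A: The enthalpy of activation is the enthalpy of the saddle point minus the enthalpy of the reactant, each with its zero-point and thermal terms included. For this step the calculation arrives at a barrier that comes to 35.0 kcal/mol in enthalpy above the reactant at its lowest located minimum at ωB97M-V/def2-TZVP//B3LYP-D3(BJ)/def2-SVP in the gas phase.

B: Now free energy, first with every mode treated as harmonic.

A: That treatment yields a barrier that comes to 36.4 kcal/mol in free energy (harmonic, 1 atm) above the reactant at its lowest located minimum at ωB97M-V/def2-TZVP//B3LYP-D3(BJ)/def2-SVP in the gas phase.

B: What about the low modes, treated on their own terms?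

A: With them the step carries a barrier that comes to 35.8 kcal/mol in free energy (low modes after Grimme, 1 atm) above the reactant at its lowest located minimum at ωB97M-V/def2-TZVP//B3LYP-D3(BJ)/def2-SVP in the gas phase.

B: And a change of standard state, for both treatments of the modes?

A: The harmonic treatment yields a barrier that comes to 36.4 kcal/mol in free energy (harmonic, 1 M) above the reactant at its lowest located minimum at ωB97M-V/def2-TZVP//B3LYP-D3(BJ)/def2-SVP in the gas phase, and the treatment of low modes yields a barrier that comes to 35.8 kcal/mol in free energy (low modes after Grimme, 1 M) above the reactant at its lowest located minimum at ωB97M-V/def2-TZVP//B3LYP-D3(BJ)/def2-SVP in the gas phase.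

B: Keep the structures and return to electronic energy. What do other functionals and basis sets make of the same saddle point?

A: Level after level on the same structures (the saddle point and the minima on both sides, from B3LYP-D3(BJ)/def2-SVP), the barrier in electronic energy above the reactant at its lowest located minimum in the gas phase reads 35.0 kcal/mol at B3LYP-D3(BJ)/def2-SVP, 33.0 kcal/mol at PBE0-D3(BJ)/def2-SVP, 33.7 kcal/mol at PBE0-D3(BJ)/def2-TZVP, 36.4 kcal/mol at ωB97X-D/def2-TZVP and 36.4 kcal/mol at ωB97M-V/def2-TZVP.

B: Count each one against the level that produced the geometries.

A: Set against B3LYP-D3(BJ)/def2-SVP, PBE0-D3(BJ)/def2-SVP//B3LYP-D3(BJ)/def2-SVP lowers the barrier, counted from the reactant at its lowest located minimum, by 2.0 kcal/mol; both barriers are in electronic energy in the gas phase. Next, set against B3LYP-D3(BJ)/def2-SVP, PBE0-D3(BJ)/def2-TZVP//B3LYP-D3(BJ)/def2-SVP lowers the barrier, counted from the reactant at its lowest located minimum, by 1.3 kcal/mol; both barriers are in electronic energy in the gas phase. And set against B3LYP-D3(BJ)/def2-SVP, ωB97X-D/def2-TZVP//B3LYP-D3(BJ)/def2-SVP raises the barrier, counted from the reactant at its lowest located minimum, by 1.4 kcal/mol; both barriers are in electronic energy in the gas phase.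

B: One more variable: solvent. What do the continuum models do to the barrier?

A: Two solvents come with two models each. The barrier, counted from the reactant at its lowest located minimum, falls by 1.3 kcal/mol on the way from the gas phase into a conductor-like polarizable continuum model of acetonitrile, at B3LYP-D3(BJ)/def2-SVP, in electronic energy. Alongside it, the barrier, counted from the reactant at its lowest located minimum, falls by 1.6 kcal/mol on the way from the gas phase into the SMD (solvation model based on density) continuum model of acetonitrile, at B3LYP-D3(BJ)/def2-SVP, in electronic energy. For the other solvent, the barrier, counted from the reactant at its lowest located minimum, moves by 0.8 kcal/mol on the way from the gas phase into a conductor-like polarizable continuum model of toluene, at B3LYP-D3(BJ)/def2-SVP, in electronic energy: the two values count as about the same. Alongside that, the barrier, counted from the reactant at its lowest located minimum, falls by 1.2 kcal/mol on the way from the gas phase into the SMD (solvation model based on density) continuum model of toluene, at B3LYP-D3(BJ)/def2-SVP, in electronic energy.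

B: Last, where does the step lead once the saddle point is passed?

A: The step has a reaction energy of -19.9 kcal/mol in electronic energy between the minima at the two ends of the path at B3LYP-D3(BJ)/def2-SVP in the gas phase. It ends with a reaction energy of -16.2 kcal/mol in electronic energy between the minima at the two ends of the path at ωB97M-V/def2-TZVP//B3LYP-D3(BJ)/def2-SVP in the gas phase.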